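`[CH2:1]=[S+:8][O-:9].CN(C)C(=O)[C:4]#[CH:3]`

A dimethylamide group sits on C4 of the alkyne in `[CH2:1]=[S+:8][O-:9].CN(C)C(=O)[C:4]#[CH:3]>>CN(C)C(=O)[C:4]1=[CH:3][O:9][S:8][CH2:1]1`, attached through its carbonyl carbon, and C3 at the other end of the triple bond bears one hydrogen. The other molecule carries no substituent on carbon: C1 is a methylene end with two hydrogens, double-bonded to S8, and S8 is singly bonded to O9. As drawn, from left to right, this step is a 1,3-dipolar cycloaddition of a sulfine (a thiocarbonyl oxide) to an alkyne. The three-atom unit is C1, S8 and O9, with a formal positive charge on S8 and a formal negative charge on O9. The two-atom unit is C3 and C4, the carbons of the triple bond. The labels pair the ends of these units: the methylene carbon C1 meets the amide-bearing carbon C4, and the terminal oxygen O9 meets the hydrogen-bearing carbon C3. Two bonds form, C1-C4 and O9-C3. C1-S8 drops to a single bond, and C4-C3 drops to a double bond. S8-O9 is drawn as a single bond on both sides of the arrow. No bond breaks as drawn, and every atom stays attached to the neighbours it had. The nitrogen, its two methyl groups and the carbonyl group take no part in any drawn change. The product is a five-membered ring without formal charges, closed by the two new bonds. In it C4 bears the dimethylamide group, C1 and C3 as well as its double bond to C3, while C3 bears its hydrogen and O9, and C1 bears two hydrogens, S8 and C4. Both barriers are electronic energies in the gas phase, counted from the separated molecules, on geometries from B3LYP-D3(BJ)/def2-SVP. Between B3LYP-D3(BJ)/def2-SVP and ωB97M-V/def2-TZVP this step's barrier moves by +9.9 kcal/mol: from 8.6 kcal/mol to 18.5 kcal/mol. For that change the class's median is +10.6 kcal/mol over 511 steps computed alike; eight of ten lie between +9.5 kcal/mol and +11.7 kcal/mol; this step lies inside that span. The barrier at B3LYP-D3(BJ)/def2-SVP with the class's median added came within 1.1 kcal/mol of the barrier at ωB97M-V/def2-TZVP in eight of ten or more of these steps: allow for as much on a next step of the class. For this step the sum is 19.2 kcal/mol and the barrier at ωB97M-V/def2-TZVP 18.5 kcal/mol: 0.7 kcal/mol apart, within the allowance.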